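On seeing `[C-:4]#[N+:7][CH2:8]C1CCC1` drawn beside `[N:7]#[C:4][CH2:8]C1CCC1`, the forecaster thought of an alkyl group walking from one end of a two-atom unit to the other. The drawn structures say as much to anyone. In the starting material the methylene carbon C8 hangs on N7, and N7 is triply bonded to the terminal carbon C4, with a formal plus on nitrogen and a formal minus on carbon. In the product C8 hangs on C4, and the triple bond between C4 and N7 is still drawn. C8 also carries a four-membered carbon ring, and that ring is drawn the same on both sides of the arrow. What has to happen is that C8-N7 breaks and C8-C4 forms.

The forecaster pictured C8 bridging N7 and C4 on the way over, with one bond partly gone and the other partly made. It reasoned that the climb would be costly because the bridging carbon would be electron-deficient and a lone pair would have to be reorganised, though it mistakenly placed that pair on nitrogen, whereas the drawn starting material has it on C4. The forecaster judged the ring to be one carbon away from the action, so it expected the ring to matter no more than any simple primary alkyl group would. The forecaster concluded that the barrier should be the one that is typical for a primary alkyl group making this shift.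

For the geometry, the forecaster expected C8 to sit roughly equally distant from its two partners. It thought that the new bond to C4 should be the somewhat longer of the two, because carbon is the larger atom and because that bond would still be incomplete. As for where the saddle point sits along the way, the forecaster argued from the symmetric bridged arrangement and guessed a central one.

Now to what the calculation finds, starting with the geometry. At the outset the optimised structure has C8-N7 measuring 1.42 Å at the reactant end of the path. At the top of the path the same contact appears as C8-N7 measuring 1.86 Å at the transition state. On this breaking bond, the forecast of 1.80 Å for C8-N7 is 0.06 Å shorter than the calculated value and counts as a hit. The other contact of C8 is the one to C4, and the saddle point shows C8-C4 measuring 1.82 Å. The forecast of 1.85 Å for C8-C4 is 0.03 Å longer than the calculated value and counts as a hit. Once the shift is complete, the structure has C8-C4 measuring 1.46 Å at the product end of the path. The saddle point carries a single imaginary frequency of 437i cm-1, and in that motion C8-N7 makes up 54% of the stretching of the two forming and breaking bonds in the imaginary mode.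

The energy comes next, and a word on conventions is needed: energies are given in electronic energy at ωB97X-D/def2-TZVP//B3LYP-D3(BJ)/def2-SVP in the gas phase, unless something else is named, and a barrier is counted from the minimum at the reactant end of the path. The step ends with a -21.2 kcal/mol reaction energy in electronic energy between the minima at the two ends of the path at ωB97X-D/def2-TZVP//B3LYP-D3(BJ)/def2-SVP in the gas phase. Getting over the top costs a barrier of 39.7 kcal/mol in electronic energy above the minimum at the reactant end of the path at ωB97X-D/def2-TZVP//B3LYP-D3(BJ)/def2-SVP in the gas phase. For that height, the blind forecast of 38.0 kcal/mol for the barrier in electronic energy above the minimum at the reactant end of the path at ωB97X-D/def2-TZVP//B3LYP-D3(BJ)/def2-SVP in the gas phase lies 1.7 kcal/mol under the calculated value and counts as a hit.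

What remains is how far the bonding has moved at the top. Here by bond order is meant the Wiberg bond order in the IAO basis, by charge the IAO charge, at B3LYP-D3(BJ)/def2-SVP. The bridging carbon has a bond order of 0.52 for C8-C4 at the transition state and a bond order of 0.45 for C8-N7. In the computed path along the path the bonds change in one stage, and the two forming and breaking bonds have made 53% of their change in bond order on average at the transition state. Regarding the position of the saddle point, the blind forecast that the transition state would be central holds: the transition state is central.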